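I start with the drawing: `c1ccc([C:8]2=[CH:4][CH:5]=[CH:3]C2)cc1.CC(=O)[C:7]#[CH:1]>>CC(=O)[C:7]1=[CH:1][C@H:3]2C[C@:8]1(c1ccccc1)[CH:4]=[CH:5]2`. The phenyl group sits on C8, one end of the diene. The other end, C3, carries a hydrogen and stands next to the ring methylene. C4 and C5 carry hydrogens too. The ring of the diene has five atoms: C8, C4, C5, C3 and that methylene. On the alkyne, C7 bears the acetyl group and C1 bears a hydrogen. I pair the ends as drawn. C3-C1 forms. C8-C7 forms. C5-C4 rises to a double bond. C3-C5 drops to a single bond. C4-C8 drops to a single bond as well. The triple bond C1-C7 is drawn double in the product. The methylene becomes a bridge between C3 and C8, and C8 becomes a quaternary bridgehead that holds the phenyl group.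

The step drawn here, read from left to right, is a Diels-Alder reaction with an alkyne as the dienophile.

Turning an acyl group about its bond to the alkyne carbon can give more than one saddle point, and only one of them is given here, so its barrier is not shown to be the lowest; in a check of twelve reactions of ester and ketone alkynes (b3lyp-d3bj with def2-svp, three starts each, one group turned) two or three were found, the next about as high as the lowest on ten.

At the transition state the reacting atoms form a ring of six.

Now I take the forecaster's reasoning, before any number. The forecaster reasoned that the five-membered ring locked the diene in the reactive shape. It reasoned that the acetyl group lowered the acceptor level of the alkyne. It thought the phenyl group extended the conjugation of the diene. The forecaster judged that the new quaternary bridgehead at C8 partly offset this electronic help. The forecaster expected a barrier a little above that of a plain cyclopentadiene with an activated alkene. For the reaction energy, the forecaster reasoned that two pi bonds were traded for two sigma bonds. It expected the step to run downhill. It thought the lost conjugation of the phenyl and acetyl groups would trim that gain, but it was mistaken about the acetyl group, which stays conjugated with the C1-C7 double bond in the product.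

I need a convention now. The setting, unless another is named: electronic energy, ωB97M-V/def2-TZVP//B3LYP-D3(BJ)/def2-SVP, the gas phase, with a barrier measured from the separated molecules. The saddle point stands at a 13.2 kcal/mol barrier above the separated molecules, in electronic energy at ωB97M-V/def2-TZVP//B3LYP-D3(BJ)/def2-SVP in the gas phase. On the height of this climb, the blind forecast of 15.0 kcal/mol for the barrier in electronic energy above the separated molecules at ωB97M-V/def2-TZVP//B3LYP-D3(BJ)/def2-SVP in the gas phase lies 1.8 kcal/mol over the calculated value and counts as a hit.

I stay with the separated molecules and go through the kinds of energy. Zero-point energy comes in, and I have a 14.5 kcal/mol barrier above the separated molecules, in electronic energy with zero-point energy at ωB97M-V/def2-TZVP//B3LYP-D3(BJ)/def2-SVP in the gas phase. Enthalpy is the next kind, with a 14.0 kcal/mol barrier above the separated molecules, in enthalpy at ωB97M-V/def2-TZVP//B3LYP-D3(BJ)/def2-SVP in the gas phase. Now the harmonic free energy: the calculation has a 27.7 kcal/mol barrier above the separated molecules, in free energy (harmonic, 1 atm) at ωB97M-V/def2-TZVP//B3LYP-D3(BJ)/def2-SVP in the gas phase.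

The soft vibrations need a word. The treatment of low modes after Grimme places each vibration's entropy between that of a harmonic oscillator and that of a free rotor, the softer the vibration the closer to the rotor, while zero-point energy and enthalpy stay harmonic. With that treatment I read a 28.5 kcal/mol barrier above the separated molecules, in free energy (low modes after Grimme, 1 atm) at ωB97M-V/def2-TZVP//B3LYP-D3(BJ)/def2-SVP in the gas phase.

Then I change the standard state. The harmonic treatment gives a 25.8 kcal/mol barrier above the separated molecules, in free energy (harmonic, 1 M) at ωB97M-V/def2-TZVP//B3LYP-D3(BJ)/def2-SVP in the gas phase. The low-mode treatment gives a 26.6 kcal/mol barrier above the separated molecules, in free energy (low modes after Grimme, 1 M) at ωB97M-V/def2-TZVP//B3LYP-D3(BJ)/def2-SVP in the gas phase.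

Now the zero of the count. So far I have counted from the separated molecules. The other start is the complex of the two partners, the minimum at the reactant end of the path. From there the saddle point stands at a 20.6 kcal/mol barrier above the complex of the two partners, in electronic energy at ωB97M-V/def2-TZVP//B3LYP-D3(BJ)/def2-SVP in the gas phase. Enthalpy from that start gives a 20.1 kcal/mol barrier above the complex of the two partners, in enthalpy at ωB97M-V/def2-TZVP//B3LYP-D3(BJ)/def2-SVP in the gas phase. In free energy I find a 23.0 kcal/mol barrier above the complex of the two partners, in free energy (harmonic, 1 M) at ωB97M-V/def2-TZVP//B3LYP-D3(BJ)/def2-SVP in the gas phase. The low-mode treatment there gives a 22.4 kcal/mol barrier above the complex of the two partners, in free energy (low modes after Grimme, 1 M) at ωB97M-V/def2-TZVP//B3LYP-D3(BJ)/def2-SVP in the gas phase.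

Last, I look at where the step leads. I note a reaction energy of -25.1 kcal/mol between the minima at the two ends of the path, in electronic energy at B3LYP-D3(BJ)/def2-SVP in the gas phase. The calculation reaches a reaction energy of -29.0 kcal/mol between the minima at the two ends of the path, in electronic energy at ωB97M-V/def2-TZVP//B3LYP-D3(BJ)/def2-SVP in the gas phase. I also have a reaction energy of -36.4 kcal/mol between the separate, relaxed molecules of the two sides, in electronic energy at ωB97M-V/def2-TZVP//B3LYP-D3(BJ)/def2-SVP in the gas phase. The blind forecast of -35.0 kcal/mol for the reaction energy in electronic energy between the separate, relaxed molecules of the two sides at ωB97M-V/def2-TZVP//B3LYP-D3(BJ)/def2-SVP in the gas phase lies 1.4 kcal/mol over the calculated value and counts as a hit.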